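Take the labelled reaction `CC(=O)O[C:2]1=[CH:3][C@@H:5](C)[N:1]=[N:4][CH2:8]1>>CC(=O)O[C:2](/[CH:3]=[CH:5]\C)=[CH2:8].[N:1]#[N:4]` and name the bonds that have to go: C5-N1 and C8-N4 break. What are the molecules? On the left stands one six-membered ring, `CC(=O)O[C:2]1=[CH:3][C@@H:5](C)[N:1]=[N:4][CH2:8]1`, and if you walk round it you meet C2, C3, C5, N1, N4 and C8 in that order. On the right stand two molecules, the open chain `C=C(/C=C\C)OC(C)=O` and dinitrogen, `N#N`.

As drawn, from left to right, this step is a retro-Diels-Alder loss of dinitrogen from a 3,6-dihydropyridazine to a diene.

Now let us go through the changes atom by atom. What becomes of the nitrogen pair? N1 and N4 are joined by a double bond in the ring, and each carries one ring carbon and nothing else. Once C5-N1 and C8-N4 are broken, the pair leaves as dinitrogen, and N4-N1 goes from a double bond to a triple bond.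

And the carbons? Four of them stay joined as a chain, C8, C2, C3, C5. C3-C2 is the double bond of the ring, and it drops to a single bond. C2-C8 rises to a double bond. C5-C3 rises to a double bond. So the one carbon-carbon double bond of the ring becomes two in the chain, at its two ends. Count the bonds at each carbon and you will see that the books balance.

What does this step bear at the reacting atoms? C2 carries the acetoxy group through its oxygen, and that group stays on C2, at an inner position of the diene. C3 carries one hydrogen. C5 carries one hydrogen and a methyl group, and it is a stereocentre in the ring; in the diene the methyl group stands on the chain end at C5, and that carbon is a stereocentre there no more. C8 carries two hydrogens and ends up as the methylene end of the diene. So the two breaking bonds differ as drawn: C5-N1 starts from a carbon with a methyl group on it, and C8-N4 from a methylene carbon next to the carbon with the acetoxy group.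

Where on its path does the saddle point of this step lie?

At B3LYP-D3(BJ)/def2-SVP in the gas phase: electronic energies, counted from the minimum at the reactant end of the path; a bond's progress is the share made of its change in Wiberg bond order between the path's two ends. 13.0 kcal/mol up to the saddle point, -31.2 kcal/mol from end to end of the path. The saddle point has C5-N1 at 1.84 Å (bond order 0.57) and C8-N4 at 1.88 Å (bond order 0.56). On the mean the two breaking bonds have come 41% of their way at the saddle point; the 274 steps of its class computed alike show a median of 38%, eight of ten between 35% and 41%: this step lies at the upper edge of that span, within a point of its end. Of these steps the half with a reaction energy of -31.5 kcal/mol or under has its saddle points at a median of 38%, the other half at 39%: within a point of each other: in this class the two halves do not part; this step is of the less downhill half. Three classes computed alike, in the order of their median reaction energies, each with that median and with the median of how far the bonds have come at its saddle points: this step's class, 274 steps: -31.5 kcal/mol, 38%; a cycloreversion of a primary ozonide to a carbonyl oxide and a carbonyl compound, 32 steps: -10.1 kcal/mol, 54%; a Cope rearrangement, 509 steps: -2.0 kcal/mol, 49%. Eight of ten or more of the steps of this step's class keep within 3 points of its median; allow for as much on a next step of the class.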